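The reactant end of the path has every bond as it stands on the left of this scheme: `C/[N+:1]([O-:8])=[CH:3]/c1ccc(Cl)cc1.CC(=O)[C:6]#[CH:7]>>CC(=O)[C:6]1=[CH:7][O:8][N:1](C)[C@@H:3]1c1ccc(Cl)cc1`.

As drawn, from left to right, this step is a 1,3-dipolar cycloaddition of a nitrone to an alkyne.

Take the left side atom by atom. The nitrone, `C/[N+:1]([O-:8])=[CH:3]/c1ccc(Cl)cc1`, has a positive formal charge on N1 and a negative formal charge on O8. N1 is joined to O8 by a single bond and to C3 by a double bond, and it also bears a methyl group. C3 bears one hydrogen and a phenyl ring, and that ring carries a chlorine atom para to C3. The chain O8, N1, C3 thus has an oxygen at one end and a carbon at the other, and these two end atoms are where the new bonds arise.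

The alkyne, `CC(=O)[C:6]#[CH:7]`, has a triple bond between C6 and C7. C6 bears an acetyl group, attached through its carbonyl carbon. C7 is the terminal carbon of the alkyne and bears one hydrogen.

Now the right side, `CC(=O)[C:6]1=[CH:7][O:8][N:1](C)[C@@H:3]1c1ccc(Cl)cc1`. Two bonds form. C3-C6 is a new bond from the aryl-bearing carbon of the nitrone to the acetyl-bearing carbon of the alkyne. O8-C7 is a new bond from the nitrone oxygen to the hydrogen-bearing carbon of the alkyne. C3-N1 drops to a single bond. C6-C7 drops from a triple to a double bond. N1-O8 is drawn as a single bond on both sides, and the formal charges on N1 and O8 are gone from the drawn product.

The product contains a five-membered ring, which runs from C6 to C7, O8, N1 and C3 and back to C6. Each substituent stays on its atom: the methyl group on N1, the hydrogen and the chlorophenyl group on C3, the acetyl group on C6 and the hydrogen on C7. C3 is drawn as a stereocentre in the product.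

Between the two ends lies the saddle point, where the reacting atoms form a ring of five atoms.

Counted from the complex of the two partners, the energies are electronic, at B3LYP-D3(BJ)/def2-SVP in the gas phase; how far a bond has come is measured by the share made of its change in Wiberg bond order from end to end of the path.

The barrier comes to 15.3 kcal/mol, the reaction energy to -41.6 kcal/mol.

The saddle point has C3-C6 at 2.33 Å (bond order 0.26) and O8-C7 at 1.88 Å (bond order 0.45).

32%: so far, on the mean, the two forming bonds have come at the saddle point; over 223 steps of the class, computed alike, the median is 31%, and the middle eight tenths run from 28% to 33%: this step lies at the upper edge of that span, within a point of its end.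

These steps split at their median reaction energy, -43.3 kcal/mol: the more downhill half has its saddle points at a median of 29%, the other half at 32%: in this class the bonds have come less far at the saddle points of the more downhill steps; this step is of the less downhill half.

Its class beside two others computed alike, in the order of their median reaction energies; each gives that median and the median of how far the bonds have come at the saddle points: this step's own class, 223 steps: -43.3 kcal/mol, 31%; 53 steps of the kind a [2+2] cycloaddition of a ketene with an alkene to a cyclobutanone: -28.4 kcal/mol, 41%; 34 steps of the kind a Nazarov cyclisation: -2.8 kcal/mol, 45%.

Eight of ten or more of the steps of this step's class keep within 3 points of its median; allow for as much on a next step of the class; less far the more downhill that next step is.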